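I start with what is drawn. The reactant is `[H]/N=C/[CH:5]1[O:9][C:1](C)=[CH:6]1`. It holds a ring of four atoms: C5, O9, C1 and C6. C5 bears the imine group and a hydrogen. C1 bears a methyl group and is double bonded to C6. O9 bridges C5 and C1. The product is `[H]/N=C/[CH:5]=[CH:6]/[C:1](C)=[O:9]`, an open chain.

Now the bonds. C5-O9 breaks. That is the only bond that is cut. C6-C5 rises to a double bond. C1-C6 drops to a single bond. C1-O9 rises to a double bond, which gives a ketone next to the methyl group. The imine group keeps its place on C5 and ends up beside the new double bond.

What would one expect from this alone? The forecaster reasoned that bond breaking and the shift of the double bonds would go hand in hand through one transition state. The forecaster judged the driving force to be large, since a small ring would be given up for a carbonyl group in an extended conjugated chain. It reasoned that the transition state should therefore come early, with the carbon-oxygen bond only partly stretched. On the barrier, the forecaster thought that twisting the ring and weakening the carbon-oxygen bond would cost energy. The forecaster argued that the imine group on C5 should stabilise the developing character at that carbon, and that the methyl group on C1 would help the forming carbonyl carbon a little. A moderate barrier was expected.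

Now I walk the path. I need two conventions. For the bonds, by bond order is meant the Wiberg bond order in the IAO basis. For the heights, energies are given in electronic energy at B3LYP-D3(BJ)/def2-SVP in the gas phase, unless something else is named, and a barrier is counted from the minimum at the reactant end of the path.

I keep my eye on the ring bond that is cut. I go straight to the top of the profile and ask how long that bond is there. In the calculation, 51% into the stretch of the path in which the bonds change, the electronic energy at B3LYP-D3(BJ)/def2-SVP in the gas phase stands at 23.0 kcal/mol above the minimum at the reactant end of the path; C5-O9 is 1.96 Å long (bond order 0.53). Where is the saddle point on this scale? The transition state lies at 51% of the stretch of the path in which the bonds change. And the bond itself: C5-O9 reaches half of its change at 54% of that stretch.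

Next I look at the product end of the stretch, again at the distance between C5 and O9. There, 96% into the stretch of the path in which the bonds change, the electronic energy at B3LYP-D3(BJ)/def2-SVP in the gas phase stands at 8.1 kcal/mol above the minimum at the reactant end of the path; C5-O9 is 2.25 Å long (bond order 0.12).

How high is the climb? The path's own top corresponds to a barrier in electronic energy above the minimum at the reactant end of the path at B3LYP-D3(BJ)/def2-SVP in the gas phase that comes to 23.0 kcal/mol. A single-point refinement on the same geometries yields a barrier in electronic energy above the minimum at the reactant end of the path at ωB97M-V/def2-TZVP//B3LYP-D3(BJ)/def2-SVP in the gas phase that comes to 27.3 kcal/mol.

Now I settle accounts. On the height: the blind forecast of 23.0 kcal/mol for the barrier in electronic energy above the minimum at the reactant end of the path at B3LYP-D3(BJ)/def2-SVP in the gas phase is exactly the calculated value and counts as a hit. The blind forecast that the transition state would be early does not hold: judged by how far the bond changes have come, the transition state is central. As for the course of the path, the forecast that the path would run in one stage holds: along the path the bonds change in one stage.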